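The first look at the structures falls on the open chain and the five-membered ring of `CCC[C:5](/[CH:9]=[N:4]/C)=[N+:6]=[N-:1]>>CCC[c:5]1[cH:9][n:4](C)[n:1][n:6]1`. As drawn, from left to right, this step is a ring closure of an alpha-diazoimine to a 1,2,3-triazole. On the left, C5 carries the propyl group and the diazo unit, with N6 in the middle of that unit and N1 at its end. C9 bears one hydrogen and joins C5 to the imine nitrogen N4, which bears a methyl group. The diazo unit is drawn with a formal positive charge on N6 and a formal negative charge on N1, while the triazole on the right carries no formal charge. The chain N1, N6, C5, C9, N4 has five atoms, so joining its two ends closes a five-membered ring. The new bond is N4-N1, and no bond breaks as drawn. The methyl group stays on N4 and the propyl group stays on C5.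

The forecaster reasoned that N4 would attack N1 through its lone pair. It judged that this lone pair should already point toward the diazo terminus. It expected little reorganization beyond bending the diazo group and swinging N1 toward N4. The forecaster argued that the barrier should come mainly from that bending and from partly localizing the imine lone pair. It expected a large driving force, with a high-energy diazo compound going over to a triazole. The forecaster concluded that so strongly downhill a closure should have an early transition state with a long forming bond. It expected the energy to crest while the ring was still incomplete, and it expected the stabilization of the triazole to be collected afterward.

The energies of the step now come into view, and energies are given in electronic energy at ωB97M-V/def2-TZVP//B3LYP-D3(BJ)/def2-SVP in the gas phase, unless something else is named, and a barrier is counted from the minimum at the reactant end of the path. The path runs in one stage. For the step as a whole, the computed figure is a -28.7 kcal/mol reaction energy in electronic energy between the minima at the two ends of the path at ωB97M-V/def2-TZVP//B3LYP-D3(BJ)/def2-SVP in the gas phase. The climb comes out as a 9.6 kcal/mol barrier in electronic energy above the minimum at the reactant end of the path at ωB97M-V/def2-TZVP//B3LYP-D3(BJ)/def2-SVP in the gas phase. The blind forecast of 12.0 kcal/mol for the barrier in electronic energy above the minimum at the reactant end of the path at ωB97M-V/def2-TZVP//B3LYP-D3(BJ)/def2-SVP in the gas phase came out 2.4 kcal/mol too high.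

The geometry of the new bond is the next question. The optimised structure shows an N4-N1 distance of 1.34 Å at the product end of the path. The same pair of atoms stands at an N4-N1 distance of 2.28 Å at the transition state. The forecast of 2.05 Å for N4-N1 came out 0.23 Å too short.

The electrons of the reacting atoms remain to be followed, and by bond order is meant the Wiberg bond order in the IAO basis, by charge the IAO charge, at B3LYP-D3(BJ)/def2-SVP. The imine nitrogen N4 carries -0.30 e on N4 at the reactant end of the path and -0.26 e on N4 at the transition state. The diazo terminus N1 carries -0.10 e on N1 at the reactant end of the path and -0.06 e on N1 at the transition state. Around the closing ring, the calculation has an N4-N1 bond order of 0.32, a C9-C5 bond order of 1.18 and an N4-C9 bond order of 1.73. Within the diazo unit stands an N6-N1 bond order of 2.19. N4-N1 has covered 21% of the way to its product bond order. The blind forecast that the transition state would be early holds: the saddle point is early.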